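Begin at the reactant end of the path, before any bond has started to change. What is there? A single molecule: a six-membered ring of four carbon atoms and two adjacent nitrogen atoms, with a furan ring attached to one of the carbons.

The step as drawn is `c1coc([C:3]2=[CH:9][CH2:4][N:7]=[N:2][CH2:5]2)c1>>c1coc([C:3]([CH:9]=[CH2:4])=[CH2:5])c1.[N:2]#[N:7]`. The step drawn here, read from left to right, is a retro-Diels-Alder loss of dinitrogen from a 3,6-dihydropyridazine to a diene.

How are the atoms of the six-membered ring joined? Start at C3, which carries a double bond to C9. C9 has a single bond to C4, and C4 has a single bond to N7. N7 has a double bond to N2, N2 has a single bond to C5, and C5 closes the ring with a single bond to C3. The ring therefore holds two double bonds, one between two carbons and one between the two nitrogens.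

Which bonds break? C5-N2 breaks and C4-N7 breaks. Each of them joins a ring carbon to a nitrogen, and they lie on either side of the N7-N2 unit. With both gone, the two nitrogens leave the ring as one molecule, `[N:2]#[N:7]`, and N7-N2 rises to a triple bond.

What becomes of the four carbons? They stay joined as an open chain running C5, C3, C9, C4, which is the carbon skeleton of the diene `[CH2:4]=[CH:9][C:3](=[CH2:5])c1ccco1`. C5-C3 rises to a double bond. C9-C4 rises to a double bond. C3-C9 drops to a single bond. Atoms that start apart stay apart, and the step makes no new connection between them.

What do the reacting atoms carry? C3 bears the furan ring, attached through the ring carbon next to the ring oxygen. C9 bears one hydrogen. C4 and C5 are methylene carbons, each with two hydrogens, and they become the two methylene ends of the diene. N2 and N7 carry neither hydrogen nor any group. The furan ring therefore sits on the carbon next to C5, whereas the carbon next to C4 bears a hydrogen. None of the bonds within the furan ring changes.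

Energies are electronic, at B3LYP-D3(BJ)/def2-SVP in the gas phase, counted from the minimum at the reactant end of the path; how far a bond has come means the share made of its change in Wiberg bond order between the path's two ends. The step has a barrier of 10.5 kcal/mol and a reaction energy of -28.3 kcal/mol. The saddle point has C5-N2 at 1.80 Å (bond order 0.62) and C4-N7 at 1.88 Å (bond order 0.55).

39%: so far, on the mean, the two breaking bonds have come at the saddle point; over 274 steps of the class, computed alike, the median is 38%, and the middle eight tenths run from 35% to 41%: this step lies inside that span. Of these steps the half with a reaction energy of -31.5 kcal/mol or under has its saddle points at a median of 38%, the other half at 39%: within a point of each other: in this class the two halves do not part; this step is of the less downhill half. Its class beside two others computed alike, in the order of their median reaction energies; each gives that median and the median of how far the bonds have come at the saddle points: this step's class, 274 steps: -31.5 kcal/mol, 38%; a 4 pi electrocyclic ring closure of a pentadienyl cation, 43 steps: -19.5 kcal/mol, 29%; a [2+2] cycloreversion of a beta-lactone to a ketene and a carbonyl compound, 143 steps: +25.4 kcal/mol, 62%. Eight of ten or more of the steps of this step's class keep within 3 points of its median; allow for as much on a next step of the class.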